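`CC(=O)C[S:9]C.C/C=C/[CH2:5][Br:6]`

S9 in `CSCC(C)=O` carries a methyl group on one side and, on the other, a methylene that leads to a ketone carbonyl. C5 in `C/C=C/[CH2:5][Br:6]` is a methylene with Br6 on it and a carbon-carbon double bond beside it, and the other end of that trans double bond bears a methyl group. The reaction as drawn is `CC(=O)C[S:9]C.C/C=C/[CH2:5][Br:6]>>C/C=C/[CH2:5][S@+:9](C)CC(C)=O.[Br-:6]`.

The step drawn here, read from left to right, is a bimolecular alkylation of a sulfide by an alkyl halide to a sulfonium salt.

S9-C5 forms and C5-Br6 breaks. Both reactants are neutral, and the products are a sulfonium cation and a bromide anion.

How high should the climb to the saddle point be? From the structures the forecaster expected S9 to attack C5 opposite the bromine. The forecaster reasoned that the double bond beside C5 would lower the barrier relative to a saturated primary bromide. It also expected bromide to leave readily. The forecaster thought that the ketone on the sulfur arm would damp the donor ability of the sulfur and raise the barrier a little. The net barrier should lie below that of a simple alkyl bromide with a dialkyl sulfide.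

How far downhill should the step run? The forecaster reasoned that the new sulfur-carbon bond would compensate for the lost carbon-bromine bond. It expected the strongly solvated ion pair to help, and it thought that a sulfide would be too weak a donor for a deep drop. The step should therefore be mildly downhill.

What, then, is the barrier? Every number needs a convention before it means anything. What follows is electronic energy at ωB97M-V/def2-TZVP on geometries from B3LYP-D3(BJ)/ma-def2-SVP (with p functions on hydrogen) in a conductor-like polarizable continuum model of acetonitrile wherever nothing else is named, with each barrier counted from the separated molecules; the geometries were optimised in that medium too. The climb to the saddle point comes to a 13.5 kcal/mol barrier in electronic energy above the separated molecules at ωB97M-V/def2-TZVP//B3LYP-D3(BJ)/ma-def2-SVP (with p functions on hydrogen) in a conductor-like polarizable continuum model of acetonitrile. The blind forecast of 17.0 kcal/mol for the barrier in electronic energy above the separated molecules at ωB97M-V/def2-TZVP//B3LYP-D3(BJ)/ma-def2-SVP (with p functions on hydrogen) in a conductor-like polarizable continuum model of acetonitrile came out 3.5 kcal/mol too high.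

What happens when the bare electronic energy gives way to other kinds of energy? Zero-point energy is the first to ask about. Going from electronic energy to electronic energy with zero-point energy at B3LYP-D3(BJ)/ma-def2-SVP (with p functions on hydrogen) in a conductor-like polarizable continuum model of acetonitrile moves the barrier, counted from the separated molecules, by 0.2 kcal/mol, which counts as about the same. Enthalpy is the next kind of energy, and the calculation assigns it a 14.0 kcal/mol barrier in enthalpy above the separated molecules at ωB97M-V/def2-TZVP//B3LYP-D3(BJ)/ma-def2-SVP (with p functions on hydrogen) in a conductor-like polarizable continuum model of acetonitrile. Free energy opens with the harmonic treatment, which brings a 24.4 kcal/mol barrier in free energy (harmonic, 1 atm) above the separated molecules at ωB97M-V/def2-TZVP//B3LYP-D3(BJ)/ma-def2-SVP (with p functions on hydrogen) in a conductor-like polarizable continuum model of acetonitrile. Going from electronic energy to free energy (harmonic, 1 atm) at B3LYP-D3(BJ)/ma-def2-SVP (with p functions on hydrogen) in a conductor-like polarizable continuum model of acetonitrile raises the barrier, counted from the separated molecules, by 10.9 kcal/mol. The low modes are the next thing to settle. Their treatment after Grimme yields a 26.1 kcal/mol barrier in free energy (low modes after Grimme, 1 atm) above the separated molecules at ωB97M-V/def2-TZVP//B3LYP-D3(BJ)/ma-def2-SVP (with p functions on hydrogen) in a conductor-like polarizable continuum model of acetonitrile.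

What does the reference state do? The standard state says at which pressure or concentration each dissolved species is taken when its free energy is counted. Changing that reference brings a 22.5 kcal/mol barrier in free energy (harmonic, 1 M) above the separated molecules at ωB97M-V/def2-TZVP//B3LYP-D3(BJ)/ma-def2-SVP (with p functions on hydrogen) in a conductor-like polarizable continuum model of acetonitrile. The low-mode treatment then stands at a 24.2 kcal/mol barrier in free energy (low modes after Grimme, 1 M) above the separated molecules at ωB97M-V/def2-TZVP//B3LYP-D3(BJ)/ma-def2-SVP (with p functions on hydrogen) in a conductor-like polarizable continuum model of acetonitrile.

From where is the climb counted? Every barrier so far starts at the separated molecules. The two partners also form a complex at the reactant end of the path, and that minimum is a starting point of its own. That zero gives a 16.9 kcal/mol barrier in electronic energy above the complex of the two partners at ωB97M-V/def2-TZVP//B3LYP-D3(BJ)/ma-def2-SVP (with p functions on hydrogen) in a conductor-like polarizable continuum model of acetonitrile. Its free energy comes with an 18.7 kcal/mol barrier in free energy (harmonic, 1 atm) above the complex of the two partners at ωB97M-V/def2-TZVP//B3LYP-D3(BJ)/ma-def2-SVP (with p functions on hydrogen) in a conductor-like polarizable continuum model of acetonitrile. Its low-mode treatment comes with a 17.4 kcal/mol barrier in free energy (low modes after Grimme, 1 atm) above the complex of the two partners at ωB97M-V/def2-TZVP//B3LYP-D3(BJ)/ma-def2-SVP (with p functions on hydrogen) in a conductor-like polarizable continuum model of acetonitrile.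

Where does the step lead?

The step ends with a -5.4 kcal/mol reaction energy in electronic energy between the separate, relaxed molecules of the two sides at ωB97M-V/def2-TZVP//B3LYP-D3(BJ)/ma-def2-SVP (with p functions on hydrogen) in a conductor-like polarizable continuum model of acetonitrile. The blind forecast of -4.0 kcal/mol for the reaction energy in electronic energy between the separate, relaxed molecules of the two sides at ωB97M-V/def2-TZVP//B3LYP-D3(BJ)/ma-def2-SVP (with p functions on hydrogen) in a conductor-like polarizable continuum model of acetonitrile came out 1.4 kcal/mol too high, which counts as a hit. The path itself has a -6.4 kcal/mol reaction energy in electronic energy between the minima at the two ends of the path at ωB97M-V/def2-TZVP//B3LYP-D3(BJ)/ma-def2-SVP (with p functions on hydrogen) in a conductor-like polarizable continuum model of acetonitrile. Its companion value is a -6.3 kcal/mol reaction energy in electronic energy between the minima at the two ends of the path at B3LYP-D3(BJ)/ma-def2-SVP (with p functions on hydrogen) in a conductor-like polarizable continuum model of acetonitrile.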